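`Clc1ccc([N:1]=[N+:3]=[N-:8])cc1.C[C:4]1=[CH:7]C1`

Student: How far does the barrier of this azide cycloaddition depend on the level at which it is evaluated?

Tutor: Begin with the ring of atoms in which the bonds change. At the saddle point the reacting atoms N1, N3, N8, C7 and C4 form a ring of five atoms. Three of them come from the azide `Clc1ccc([N:1]=[N+:3]=[N-:8])cc1`, where N1 carries the chlorophenyl group and N8 is the terminal nitrogen with the formal negative charge. The other two come from the cyclopropene `C[C:4]1=[CH:7]C1`, where C4 bears the methyl group and C7 bears a hydrogen. N1-C4 forms and N8-C7 forms, and C4-C7 and N1-N3 each drop to a single bond. The product is `C[C@@:4]12C[C@@H:7]1[N:8]=[N:3][N:1]2c1ccc(Cl)cc1`, in which the cyclopropane ring shares the C4-C7 edge with the new nitrogen-containing ring.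

The saddle point and the minima on both sides were optimised at B3LYP-D3(BJ)/def2-SVP; every other level is a single point on those structures. How high is the barrier at each of these levels? What does each give for the reaction energy? By how much does each barrier differ from that of the geometry's own level?

A convention comes before any energy: energies are given in electronic energy at B3LYP-D3(BJ)/def2-SVP in the gas phase, unless something else is named, and a barrier is counted from the separated molecules.

On the barriers, keeping the structures of the saddle point and of the minima on both sides as B3LYP-D3(BJ)/def2-SVP gave them, the barrier in electronic energy above the separated molecules in the gas phase is 9.1 kcal/mol at B3LYP-D3(BJ)/def2-SVP, 12.3 kcal/mol at B3LYP-D3(BJ)/def2-TZVP, 9.5 kcal/mol at PBE0-D3(BJ)/def2-SVP, 14.9 kcal/mol at ωB97M-V/def2-TZVP, 13.2 kcal/mol at ωB97X-D/def2-SVP and 16.6 kcal/mol at ωB97X-D/def2-TZVP.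

Now the reaction energies. The geometry's own level yields a reaction energy in electronic energy between the separate, relaxed molecules of the two sides at B3LYP-D3(BJ)/def2-SVP in the gas phase that comes to -51.2 kcal/mol. With the other basis set there is a reaction energy in electronic energy between the separate, relaxed molecules of the two sides at B3LYP-D3(BJ)/def2-TZVP//B3LYP-D3(BJ)/def2-SVP in the gas phase that comes to -44.9 kcal/mol. Next stands a reaction energy in electronic energy between the separate, relaxed molecules of the two sides at PBE0-D3(BJ)/def2-SVP//B3LYP-D3(BJ)/def2-SVP in the gas phase that comes to -59.2 kcal/mol. Then comes a reaction energy in electronic energy between the separate, relaxed molecules of the two sides at ωB97M-V/def2-TZVP//B3LYP-D3(BJ)/def2-SVP in the gas phase that comes to -54.4 kcal/mol. The remaining two entries are a reaction energy in electronic energy between the separate, relaxed molecules of the two sides at ωB97X-D/def2-SVP//B3LYP-D3(BJ)/def2-SVP in the gas phase that comes to -58.6 kcal/mol and a reaction energy in electronic energy between the separate, relaxed molecules of the two sides at ωB97X-D/def2-TZVP//B3LYP-D3(BJ)/def2-SVP in the gas phase that comes to -52.0 kcal/mol.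

The shifts of the barrier come in that same order of levels. In electronic energy in the gas phase, the change from B3LYP-D3(BJ)/def2-SVP to B3LYP-D3(BJ)/def2-TZVP//B3LYP-D3(BJ)/def2-SVP raises the barrier, counted from the separated molecules, by 3.1 kcal/mol. In electronic energy in the gas phase, the change from B3LYP-D3(BJ)/def2-SVP to PBE0-D3(BJ)/def2-SVP//B3LYP-D3(BJ)/def2-SVP moves the barrier, counted from the separated molecules, by 0.4 kcal/mol, which counts as about the same. In electronic energy in the gas phase, the change from B3LYP-D3(BJ)/def2-SVP to ωB97M-V/def2-TZVP//B3LYP-D3(BJ)/def2-SVP raises the barrier, counted from the separated molecules, by 5.8 kcal/mol. In electronic energy in the gas phase, the change from B3LYP-D3(BJ)/def2-SVP to ωB97X-D/def2-SVP//B3LYP-D3(BJ)/def2-SVP raises the barrier, counted from the separated molecules, by 4.1 kcal/mol. In electronic energy in the gas phase, the change from B3LYP-D3(BJ)/def2-SVP to ωB97X-D/def2-TZVP//B3LYP-D3(BJ)/def2-SVP raises the barrier, counted from the separated molecules, by 7.5 kcal/mol.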